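Question: follow the reaction `C[c:9]1nc[cH:8][n:4][n:5]1.CCO[C:3]#[CH:6]>>CCO[c:3]1[c:9](C)nc[cH:8][cH:6]1.[N:4]#[N:5]` along its path, bond by bond, and state how high the barrier stands, where the transition state lies and in what order the bonds change.

Answer: start with the structures. `C[c:9]1nc[cH:8][n:4][n:5]1` is a six-membered ring that holds three nitrogen atoms and one methyl group. In it, C9 carries the methyl group and is bonded to N5 and to the third nitrogen, while C8 carries a hydrogen and is bonded to N4. Between C9 and C8 run two chains of ring atoms: N5 and N4 on one side, the third nitrogen and a ring carbon bearing a hydrogen on the other. The alkyne `[CH:6]#[C:3]OCC` has the ethoxy group on C3 and a hydrogen on C6, and a triple bond joins these two carbons.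

Comparing the two sides of the arrow, two bonds must form, C9-C3 and C8-C6, and two must break, C9-N5 and N4-C8. The ethoxy group stays on C3 and the methyl group stays on C9, and these two carbons become neighbours in the new ring. N4 and N5 remain bonded to each other and leave as `N#N`. The third nitrogen and the carbon next to it stay in the ring, so `CCOc1cccnc1C` holds one nitrogen atom in a ring of six.

The step drawn here, read from left to right, is a Diels-Alder reaction of a triazine or pyridazine with an alkyne in which dinitrogen leaves in the same kinetic step. From the saddle point the path followed at this level leads down to the aromatic ring and dinitrogen and passes the bicyclic adduct's geometry without stopping at a minimum.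

For the numbers that go with this step, the level is B3LYP-D3(BJ)/def2-SVP in the gas phase, the energies are given in electronic energy and a barrier is counted from the complex of the two partners, unless something else is named. Bond orders are Wiberg bond orders in the IAO basis.

How high is the barrier that this step has to pass? The climb comes out as a barrier that comes to 27.0 kcal/mol in electronic energy above the complex of the two partners at B3LYP-D3(BJ)/def2-SVP in the gas phase. Beside it stands a barrier that comes to 28.5 kcal/mol in electronic energy above the complex of the two partners at ωB97M-V/def2-TZVP//B3LYP-D3(BJ)/def2-SVP in the gas phase.

Where along the stretch in which the bonds change does the transition state lie? 16% of the stretch of the path in which the bonds change lies before the transition state. And how far have the four drawn bonds changed at that saddle point? At the transition state the four forming and breaking bonds stand, on average, at 19% of their change in bond order; under 40% counts as early and over 60% as late, so it is early; the per cent of the stretch measures something else, the place on the way. The path runs in two stages through a single transition state, with no minimum between them.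

The atoms to look at next are C9 and C8, each of which holds one forming and one breaking bond. 49% of the way along the stretch of the path in which the bonds change, the electronic energy at B3LYP-D3(BJ)/def2-SVP in the gas phase lies 24.0 kcal/mol below the complex of the two partners; C9-C3 measures 1.56 Å (bond order 0.94), C8-C6 measures 1.53 Å (1.00), C9-N5 measures 1.55 Å (0.87), N4-C8 measures 1.55 Å (0.88).

Do the bonds at C9 and the bonds at C8 change together or one after the other? Along the path C9-N5 lags behind C9-C3, and along the path N4-C8 lags behind C8-C6. And the two breaking bonds, do they change together or apart? Along the path N4-C8 and C9-N5 change together.

The two bonds to read next are C9-N5 and N4-C8. 98% of the way along the stretch of the path in which the bonds change, the electronic energy at B3LYP-D3(BJ)/def2-SVP in the gas phase lies 68.9 kcal/mol below the complex of the two partners; C9-C3 measures 1.43 Å (bond order 1.22), C8-C6 measures 1.41 Å (1.35), C9-N5 measures 2.24 Å (0.11), N4-C8 measures 2.29 Å (0.10). At 98% of that stretch the path is not yet at its end: the energy there lies 32.1 kcal/mol above the minimum at the product end of the path. The step as a whole has a reaction energy of -101.0 kcal/mol in electronic energy between the minima at the two ends of the path at B3LYP-D3(BJ)/def2-SVP in the gas phase.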